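Five bonds have to be made or broken in `C/[CH:10]=[CH:8]\CO.Fc1c(F)c(F)c([C:6](=[O:9])[O:2][OH:1])c(F)c1F>>C[C@@H:10]1[C@H:8](CO)[O:1]1.Fc1c(F)c(F)c([C:6]([OH:9])=[O:2])c(F)c1F`: C10-O1, C8-O1 and H1-O9 form, while O1-H1 and O1-O2 break. As drawn, from left to right, this step is an epoxidation of an alkene by a peracid (the Prilezhaev reaction).

The alkene, `C/[CH:10]=[CH:8]\CO`, is a chain of four carbons with its double bond between C10 and C8. C10 bears a methyl group and one hydrogen. C8 bears a hydroxymethyl group and one hydrogen, and the two carbon groups are drawn cis across the double bond. C10 and C8 thus differ only in the carbon group that each carries. The hydroxyl group stands one carbon away from C8, and none of its bonds changes in this step. The two hydrogens on C10 and C8 also stay where they are.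

The oxidant, `Fc1c(F)c(F)c([C:6](=[O:9])[O:2][OH:1])c(F)c1F`, is a peracid. Its carbonyl carbon C6 is double-bonded to O9 and single-bonded to O2. O2 is joined to O1, and O1 carries H1, so the peroxy chain runs from C6 through O2 and O1 to H1. C6 is also attached to a benzene ring, and each of the five remaining ring positions carries a fluorine atom.

The terminal oxygen O1 passes from the peracid to the alkene. The O1-O2 bond breaks, the O1-H1 bond breaks, and C10-O1 and C8-O1 form. The C10-C8 bond drops to a single bond, and C10, C8 and O1 close a three-membered ring. The product is the epoxide `C[C@@H:10]1[C@H:8](CO)[O:1]1`, which keeps the methyl group on C10 and the hydroxymethyl group on C8.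

H1 goes to the carbonyl oxygen O9, where the H1-O9 bond forms. The C6-O9 bond drops to a single bond, and the O2-C6 bond rises to a double bond. The peracid ends as the carboxylic acid `Fc1c(F)c(F)c([C:6]([OH:9])=[O:2])c(F)c1F`, in which O2 is the carbonyl oxygen and O9 the hydroxyl oxygen, and the fluorinated ring stays on C6. The two oxygens on C6 have therefore exchanged their roles. All of these bonds change in the same step.

Energies are electronic, at B3LYP-D3(BJ)/def2-SVP in the gas phase, counted from the complex of the two partners; how far a bond has come means the share made of its change in Wiberg bond order between the path's two ends. The step has a barrier of 13.6 kcal/mol and a reaction energy of -64.0 kcal/mol. The saddle point in numbers: C10-O1 2.16 Å (bond order 0.25), C8-O1 2.16 Å (bond order 0.26), H1-O9 1.69 Å (bond order 0.13), O1-H1 1.00 Å (bond order 0.73) and O1-O2 1.80 Å (bond order 0.54). There the several forming and breaking bonds have come 23% of their way on the mean; in its class, 120 steps computed alike, the median is 28% and eight of ten lie between 23% and 32%: this step lies at the lower edge of that span, within a point of its end. Halved at the median of their reaction energies, -52.6 kcal/mol, these steps show a median of 27% at the saddle points of the more downhill half and of 29% in the other half: in this class the bonds have come less far at the saddle points of the more downhill steps; this step is of the more downhill half. Three classes computed alike, in the order of their median reaction energies, each with that median and with the median of how far the bonds have come at its saddle points: this step's own class, 120 steps: -52.6 kcal/mol, 28%; 299 steps of the kind a 1,3-dipolar cycloaddition of a sulfine (a thiocarbonyl oxide) to an alkene: -30.6 kcal/mol, 37%; 34 steps of the kind a [2+2] cycloreversion of a beta-lactam to an alkene and an isocyanate: +13.8 kcal/mol, 66%. In this step's class the bonds have come within 5 points of the class's median in eight of ten or more of the steps: so much to allow for on a next step of the class; less far the more downhill that next step is. At the more reliable ωB97M-V/def2-TZVP the median reaction energy for the 1,3-dipolar cycloaddition of a sulfine to an alkene would be about -27 kcal/mol in place of -30.6 kcal/mol.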